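In `CC[CH:2]=[C:4]=O.O=[C:3]=[CH:6]F>>CC[C@H:2]1[C:4](=O)[C@H:6](F)[C:3]1=O`, the bonds to be made are C2-C3 and C4-C6, and the bonds whose double character has to be given up are C2-C4 and C6-C3. As drawn, from left to right, this step is a [2+2] cycloaddition of two ketenes to a cyclobutane-1,3-dione. The left-hand molecule, `CC[CH:2]=[C:4]=O`, is a ketene whose terminal carbon C2 bears a hydrogen and an ethyl group; C2 is doubly bonded to C4, and C4 carries a doubly bonded oxygen. The right-hand molecule, `O=[C:3]=[CH:6]F`, is also a ketene: its terminal carbon C6 bears a hydrogen and a fluorine and is doubly bonded to C3, and C3 carries a doubly bonded oxygen. C2-C3 joins the ethyl-bearing carbon to the carbonyl carbon of the fluorine-bearing ketene. C4-C6 joins the carbonyl carbon of the ethyl-bearing ketene to the fluorine-bearing carbon. C2-C4 drops to a single bond, and C6-C3 drops to a single bond. The carbon-oxygen double bonds on C3 and C4 are drawn on both sides of the arrow, and the bonds to hydrogen, to fluorine and to the ethyl group are drawn unchanged. New in the product, `CC[C@H:2]1[C:4](=O)[C@H:6](F)[C:3]1=O`, is a four-membered ring of carbon atoms, running C2, C3, C6, C4 and back to C2, with the two carbonyl carbons C3 and C4 across the ring from each other. C2 now bears its hydrogen, its ethyl group and ring bonds to C3 and C4; C6 bears its hydrogen, its fluorine and ring bonds to C3 and C4. C2 and C6 are each drawn as a stereocentre with a defined configuration. B3LYP-D3(BJ)/def2-SVP for energies, geometries and harmonic frequencies alike, ideal gases at 298.15 K and 1 atm each; in this class two molecules meet at the saddle point, and barriers count from the separated molecules. The Gibbs free energy of activation is the electronic barrier plus the changes in zero-point energy and thermal enthalpy, plus the entropy term, which is minus the temperature times the change in entropy. In electronic energy 3.7 kcal/mol, in free energy 17.4 kcal/mol: this reaction's correction comes to +13.7 kcal/mol. Two molecules become one unit at the saddle point, so free motion turns into vibration: the entropy term alone comes to +12.8 kcal/mol. 99 reactions counted for the class: a median correction of +13.8 kcal/mol, four in five between +12.9 kcal/mol and +14.7 kcal/mol; here it lies inside that range. Adding 13.8 kcal/mol to the electronic barrier of each of these reactions gave the one in free energy to within 0.9 kcal/mol in at least four cases in five: the margin to keep. This reaction's own sum, 17.5 kcal/mol, misses the computed 17.4 kcal/mol by 0.1 kcal/mol: inside the margin.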